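In the azine `C[c:11]1[n:7][n:3][cH:4][n:10][n:5]1`, a methyl group sits on C11 and a hydrogen on C4, with the ring nitrogens N5 and N7 flanking C11 and the ring nitrogens N3 and N10 flanking C4. In the alkyne `CS[C:2]#[CH:1]`, a methylthio group sits on C2 and a hydrogen on C1. The product side is `CS[C:2]1=[CH:1][C@:11]2(C)[N:7]=[N:3][C@H:4]1[N:10]=[N:5]2`. The step drawn here, read from left to right, is a Diels-Alder reaction of an azine with an alkyne. The azine is a six-membered ring of four nitrogens and two carbons. The product is a single bicyclic molecule with C11 and C4 as its bridgeheads. Two bonds are new on the product side: C11-C1 and C4-C2. The methyl-bearing ring carbon is now bonded to the hydrogen-bearing alkyne carbon, and the hydrogen-bearing ring carbon to the sulfur-bearing one. No bond between two atoms is gone as drawn. C1-C2, a triple bond in the alkyne, is a double bond in the product. N7-N3 rises to a double bond, and N5-N10 rises to a double bond. C11-N7, C11-N5, N3-C4 and N10-C4 each drop to a single bond. Three bridges link C11 and C4: N7-N3, N5-N10 and C1-C2. C11 and C4 each have four neighbours, and the product is drawn with a defined configuration at both. One set of geometries, optimised at B3LYP-D3(BJ)/def2-SVP, serves both levels; a reaction energy is the difference between the separate, relaxed molecules of the two sides; all energies are electronic energies in the gas phase. From M06-2X/def2-TZVP to ωB97M-V/def2-TZVP this step's reaction energy goes from -38.4 kcal/mol to -41.2 kcal/mol: the reaction energy shifts by -2.8 kcal/mol. Over 182 counted steps of this class, the shift has a median of -3.1 kcal/mol, eight of ten from -4.0 kcal/mol to -2.2 kcal/mol; among those counted, this step lies inside that span. On a further step of the class, take 3.1 kcal/mol off its reaction energy at M06-2X/def2-TZVP to estimate the one at ωB97M-V/def2-TZVP, give or take 0.9 kcal/mol (how far that span reaches from its median); such a margin covers the move from one level to the other and says nothing of the error left at the second. Applied to this step, the rule turns -38.4 kcal/mol into -41.5 kcal/mol (less 3.1 kcal/mol); at ωB97M-V/def2-TZVP the calculation gives -41.2 kcal/mol, a gap of 0.3 kcal/mol, inside the margin; if the 3.1 kcal/mol is left out, the gap comes to 2.8 kcal/mol.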